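`O[C:8](O)=[O:3].C=[C:5](C)[NH:6]N`

Two hydroxyl groups sit on C8, and a methyl group and a methylene end sit on C5: you can read that straight off the reaction as drawn, `O[C:8](O)=[O:3].C=[C:5](C)[NH:6]N>>C=[C:5](C)[O:3][C:8](O)(O)[NH:6]N`. What is called its class here: steps of two public data sets, computed anew, whose bonds form, break and change in order between the same elements and in the same pattern as this one's.

So what are the two molecules? The first is carbonic acid, `[O:3]=[C:8](O)O`. Its central carbon, C8, carries those two hydroxyl groups and a double bond to O3, and it has no hydrogen of its own. The second is `C=[C:5](C)[NH:6]N`, an alkene with a hydrazine unit on it. C5 is the inner alkene carbon: it has a double bond to the methylene end, a single bond to the methyl group and a single bond to N6. And N6? It carries one hydrogen and an amino group, and C5 is its one carbon neighbour.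

Now, which bonds change? Take them one by one. N6-C8 forms. C5-O3 forms. N6-C5 breaks. C8-O3 drops to a single bond. That makes two new bonds and one lost, and you can see what it amounts to: N6 changes its carbon partner from C5 to C8, and O3 stays on C8 while taking up C5. Does any hydrogen change its place? No: compare the two sides and you will find the hydrogen on N6 and those of the hydroxyl groups where they were drawn. At the saddle point, the reacting atoms N6, C8, O3 and C5 form a ring of four atoms.

What is new in the product, `C=[C:5](C)[O:3][C:8](O)(O)[NH:6]N`? O3 now bridges C5 and C8, so C5 keeps its alkene unit and methyl group and bears oxygen in place of nitrogen, while C8 bears four single bonds: to two hydroxyl groups, to O3 and to N6.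

The geometries come from B3LYP-D3(BJ)/def2-SVP; the barriers, electronic energies in the gas phase, count from the separated molecules. From B3LYP/def2-SVP to B3LYP-D3(BJ)/def2-SVP this step's barrier goes from 65.3 kcal/mol to 59.3 kcal/mol: by -6.0 kcal/mol. Among the 121 steps of its class computed alike the median move is -5.4 kcal/mol; between -7.3 kcal/mol and -4.1 kcal/mol lie eight of ten: this step lies inside that span. Add the class's median to a barrier at B3LYP/def2-SVP: in eight of ten or more of these steps the sum lay within 1.9 kcal/mol of the barrier at B3LYP-D3(BJ)/def2-SVP; on a next step of the class allow for as much. For this step the sum is 59.9 kcal/mol and the barrier at B3LYP-D3(BJ)/def2-SVP 59.3 kcal/mol: 0.6 kcal/mol apart, within the allowance; without the median added the miss is 6.0 kcal/mol; this step is one of the 121 steps counted.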